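`C[C:8](=[O:6])/[CH:3]=[CH:4]\[O:1][C:7](=O)C(F)F>>C/[C:8]([O:6][C:7](=O)C(F)F)=[CH:3]/[CH:4]=[O:1]`

`C[C:8](=[O:6])/[CH:3]=[CH:4]\[O:1][CH:7]=O>>C/[C:8]([O:6][CH:7]=O)=[CH:3]/[CH:4]=[O:1]`

Each of the two reactions drawn here, read from left to right, is a 1,5-shift of an acyl group between the two oxygens of an enol ester of a 1,3-dicarbonyl compound.

Same in both reactions: the five-atom stretch O6, C8, C3, C4, O1, with a methyl group on C8. Each reactant is a methyl ketone at one end, with O6 as the ketone oxygen on C8. C8 is attached to C3, and C3 is double-bonded to C4. C4 carries O1, the ester oxygen, which links the stretch to the acyl carbon C7. C7 has its own carbonyl oxygen, and that oxygen stays out of the bond changes in both reactions.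

Note for later, valid for both members: O6-C7 forms and O1-C7 breaks. Along the stretch, C8-C3 rises to a double bond, C4-O1 rises to a double bond, O6-C8 drops to a single bond, and C3-C4 drops to a single bond.

The one group that differs stands on C7: the difluoromethyl member has a difluoromethyl group there, and the hydrogen member has a hydrogen. C7 is the atom that gains O6 and loses O1, so the varied group sits directly on a reacting atom. The group itself keeps its bond to C7.

Products: an aldehyde at C4, and an enol ester at C8, with O6 as its ester oxygen.

Both members' barriers are counted from the reactant at its lowest located minimum; every barrier below is computed at B3LYP-D3(BJ)/def2-SVP in the gas phase; both kinds of energy are asked on one set of geometries, optimised at B3LYP-D3(BJ)/def2-SVP, with the harmonic frequencies from there; two barriers that lie 1.0 kcal/mol or less apart count as too close to call; a free energy here means 298.15 K and an ideal gas at 1 atm for every molecule.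

In electronic energy one finds a barrier of 11.4 kcal/mol for the difluoromethyl member and of 14.5 kcal/mol for the hydrogen member, a gap of 3.1 kcal/mol with the difluoromethyl member as the lower.

The difluoromethyl member comes to a barrier of 12.5 kcal/mol in free energy, the hydrogen member to one of 15.0 kcal/mol, a gap of 2.5 kcal/mol with the difluoromethyl member as the lower.

The change from electronic energy to free energy moves the difluoromethyl member's barrier by +1.1 kcal/mol and the hydrogen member's by +0.5 kcal/mol; taken as the hydrogen member's barrier less the difluoromethyl member's, the gap is +3.1 kcal/mol in electronic energy and +2.5 kcal/mol in free energy, a move of 0.6 kcal/mol.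

Among 311 counted pairs that 235 reactions of the class form, the same change of the kind of energy moves a barrier by 0.6 kcal/mol in the median and a pair's gap by 0.4 kcal/mol, sizes without sign; eight of ten gaps move by 0.7 kcal/mol or less; where the gap is called in electronic energy, in 175 pairs, the order holds in free energy in 148, turns in none and is too close to call in 27; this pair is one of those counted.

Where a further pair of the class comes in, what the gap is in electronic energy serves as the estimate in free energy, and 0.7 kcal/mol is what eight of ten keep within; a barrier by itself moves by 0.6 kcal/mol in the median, more than a gap (0.4 kcal/mol) but less than twice as far; these numbers are on the change of the kind of energy alone, not on how true the harmonic treatment is.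

With 0.6 kcal/mol, the move of this pair's gap lies within the 0.7 kcal/mol that eight of ten keep; the order of the two holds, with the difluoromethyl member the lower in electronic energy as in free energy.

How often such an estimate holds was counted on some computed cases of the class; for further cases it may hold less often.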